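Look at the step as drawn: `COC[N:9]=[N+:1]=[N-:2].N#CC[CH:4]=[CH2:3]>>COC[N:9]1[N:1]=[N:2][C@H:4](CC#N)[CH2:3]1`. You have two bonds to make, N9-C3 and N2-C4, and, as drawn, no bond to break. N9-N1 drops to a single bond. C3-C4 drops to a single bond.

As drawn, from left to right, this step is a 1,3-dipolar cycloaddition of an azide to an alkene.

Follow the atoms round the product: N9, N1, N2, C4 and C3 make a ring of five atoms. N9 carries the methoxymethyl group, and C4 carries the cyanomethyl group.

Now, what do you want to know about this step? How high is its barrier? That sounds like a question with one answer, yet one saddle point can be quoted as several numbers, each of them correct. You need two further questions. From where is the climb counted? And with which method is the energy worked out?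

Let us fix a convention. Unless something else is named, an energy here is an electronic energy at ωB97M-V/def2-TZVP on geometries from B3LYP-D3(BJ)/def2-SVP in the gas phase and a barrier is counted from the separated molecules. For this saddle point the calculation arrives at a barrier of 18.4 kcal/mol at ωB97M-V/def2-TZVP//B3LYP-D3(BJ)/def2-SVP in the gas phase, in electronic energy, above the separated molecules.

What other starting point is there? The two partners form a complex, and that minimum stands at the reactant end of the path. Count from there, and the same saddle point lies at a barrier of 23.2 kcal/mol at ωB97M-V/def2-TZVP//B3LYP-D3(BJ)/def2-SVP in the gas phase, in electronic energy, above the complex of the two partners.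

How far apart do the two zeros lie? Counted from the complex of the two partners the barrier in electronic energy at B3LYP-D3(BJ)/def2-SVP in the gas phase is 7.1 kcal/mol higher than counted from the separated molecules. One caution: in a basis of this size each partner borrows the other's basis functions once the two are close, which lowers the complex and the transition state by a few kcal/mol against the separated molecules (basis-set superposition).

Now go back to the separated molecules, keep the geometries, and change only the method. What does each method give? The barrier in electronic energy above the separated molecules in the gas phase, always with the saddle point and the minima on both sides as optimised at B3LYP-D3(BJ)/def2-SVP, comes to 11.2 kcal/mol at B3LYP-D3(BJ)/def2-SVP, 10.6 kcal/mol at B3LYP-D3(BJ)/6-31G(d), 10.9 kcal/mol at PBE0-D3(BJ)/def2-SVP, 15.2 kcal/mol at ωB97X-D/def2-SVP and 18.4 kcal/mol at ωB97M-V/def2-TZVP.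

Take the methods one by one against the level that produced the geometries. Set against B3LYP-D3(BJ)/def2-SVP, B3LYP-D3(BJ)/6-31G(d)//B3LYP-D3(BJ)/def2-SVP moves the barrier, counted from the separated molecules, by 0.6 kcal/mol: the two values count as about the same; both barriers are in electronic energy in the gas phase. Then the next method: set against B3LYP-D3(BJ)/def2-SVP, PBE0-D3(BJ)/def2-SVP//B3LYP-D3(BJ)/def2-SVP moves the barrier, counted from the separated molecules, by 0.3 kcal/mol: the two values count as about the same; both barriers are in electronic energy in the gas phase. Last in the row, set against B3LYP-D3(BJ)/def2-SVP, ωB97X-D/def2-SVP//B3LYP-D3(BJ)/def2-SVP raises the barrier, counted from the separated molecules, by 4.0 kcal/mol; both barriers are in electronic energy in the gas phase.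

Where does the step lead? Look again at the product, with its ring closed through N9-C3 and N2-C4. The step has a -21.6 kcal/mol reaction energy at B3LYP-D3(BJ)/def2-SVP in the gas phase, in electronic energy, between the minima at the two ends of the path. The calculation gives a -25.1 kcal/mol reaction energy at ωB97M-V/def2-TZVP//B3LYP-D3(BJ)/def2-SVP in the gas phase, in electronic energy, between the minima at the two ends of the path.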